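What happens at the named atoms in `c1cncc([Se:4]c2cccnc2)c1.C[C:8](=[O:3])[O:1][OH:7]>>c1cncc([Se:4](c2cccnc2)=[O:7])c1.C[C:8]([OH:3])=[O:1]`, and what margin does a further step of its class need?

As drawn, from left to right, this step is an oxidation of a selenide to the selenoxide by a peracid.

Se4-O7 forms, H7-O3 forms, O7-H7 breaks and O7-O1 breaks. The left side holds two molecules. In the selenide, Se4 has two single bonds, each to a carbon of a pyridine ring. Each ring has six atoms, one of them nitrogen, and one ring carbon stands between that nitrogen and the carbon bonded to Se4. In the peracid, C8 carries a methyl group, a double bond to O3 and a single bond to O1. O1 is joined to O7, and O7 bears H7, which makes O7 the end oxygen of the peroxide unit. No atom carries a formal charge on either side as drawn. As the labels run, O7 passes from O1 to Se4, and H7 passes from O7 to O3. The right side also holds two molecules. In the selenoxide, Se4 has three neighbours: the two ring carbons and O7, joined to it by a double bond. The other product is acetic acid, in which O3 is the hydroxyl oxygen and bears the former H7. C8-O3 drops to a single bond. O1-C8 rises to a double bond, and O1 is the carbonyl oxygen of the acid.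

The energies are electronic, in the gas phase; the two levels differ in how the energy is computed, not in the structures: the geometries are those of B3LYP-D3(BJ)/def2-SVP; a reaction energy is the difference between the separate, relaxed molecules of the two sides.

This step's reaction energy is -24.2 kcal/mol at B3LYP-D3(BJ)/def2-SVP and -28.5 kcal/mol at ωB97M-V/def2-TZVP; the shift is -4.3 kcal/mol.

In this class, with 36 steps counted, the shift has its median at -5.4 kcal/mol; -6.0 kcal/mol to -4.1 kcal/mol holds eight of ten; this step, one of those counted, lies inside that span.

On a further step of the class, the reaction energy at ωB97M-V/def2-TZVP is estimated as the one at B3LYP-D3(BJ)/def2-SVP less 5.4 kcal/mol, allowing 1.3 kcal/mol, that span's farthest reach from its median; what the margin covers is the shift's spread among the counted steps, not the error of either level.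

Worked on this step, -24.2 kcal/mol less 5.4 kcal/mol makes -29.6 kcal/mol, against -28.5 kcal/mol at ωB97M-V/def2-TZVP, 1.1 kcal/mol away, inside the margin.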